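The forecaster could see the two structures and the list of bonds that change, and it could see no number of the calculation. The reaction as drawn is `C/[CH:8]=[N:4]\[OH:3]>>C/[C:8](=[N:4]\[H])[OH:3]`. On the left, C8 carries the methyl group and H8, a double bond joins C8 to N4, and N4 carries the hydroxyl oxygen O3. On the right, the former H8 stands on N4 and O3 stands on C8, and the double bond between carbon and nitrogen is still there. Two bonds form, N4-H8 and C8-O3. Two bonds break, C8-H8 and O3-N4. The reacting atoms form a ring of four atoms at the transition state.

The forecaster judged this exchange to be orbitally awkward. It reasoned that the migrating hydrogen would have only a single spherical orbital and that the oxygen would bridge with a lone pair. The forecaster thought that the small ring would force badly bent, partly broken bonds. It expected the methyl group on C8 to give only mild help to the carbon as H8 departs. The forecaster concluded that these difficulties would set the height of the barrier.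

The forecaster thought that the product would be the more stable end, with a strong carbon-oxygen bond replacing a weak nitrogen-oxygen bond. It expected that gain to pull the transition state somewhat toward the reactant side. It judged that four bonds changing at once should leave the saddle roughly balanced, and it concluded that the transition state would be central. The forecaster pictured C8-H8 stretched well beyond its normal length yet short of broken. It pictured C8-O3 as long but clearly bonding.

Now for the calculation. The saddle point has a single imaginary frequency of 1567i cm-1. Unless something else is named, an energy here is an electronic energy at ωB97M-V/def2-TZVP on geometries from B3LYP-D3(BJ)/def2-SVP in the gas phase, and a barrier is counted from the minimum at the reactant end of the path. Over the whole step the calculation gives a reaction energy of -41.6 kcal/mol in electronic energy between the minima at the two ends of the path at ωB97M-V/def2-TZVP//B3LYP-D3(BJ)/def2-SVP in the gas phase. For the climb itself, keeping the structures of the saddle point and of the minima on both sides as B3LYP-D3(BJ)/def2-SVP gave them, the barrier in electronic energy above the minimum at the reactant end of the path in the gas phase is 95.2 kcal/mol at B3LYP-D3(BJ)/def2-SVP, 96.8 kcal/mol at M06-2X/def2-TZVP and 93.8 kcal/mol at ωB97M-V/def2-TZVP. The blind forecast of 66.0 kcal/mol for the barrier in electronic energy above the minimum at the reactant end of the path at ωB97M-V/def2-TZVP//B3LYP-D3(BJ)/def2-SVP in the gas phase was 27.8 kcal/mol too low.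

Next come the distances in the ring. The departing hydrogen starts out with C8-H8 measuring 1.10 Å at the reactant end of the path and reaches C8-H8 measuring 1.39 Å at the transition state. The forecast of 1.32 Å for C8-H8 was 0.07 Å too short, which counts as a hit. The new carbon-oxygen bond ends with C8-O3 measuring 1.35 Å at the product end of the path and on the way there passes C8-O3 measuring 2.02 Å at the transition state. On that distance, the forecast of 1.90 Å for C8-O3 was 0.12 Å too short, which counts as a hit. The bond between oxygen and nitrogen starts out with O3-N4 measuring 1.39 Å at the reactant end of the path and reaches O3-N4 measuring 2.08 Å at the transition state. The new bond to nitrogen ends with N4-H8 measuring 1.02 Å at the product end of the path and passes N4-H8 measuring 1.47 Å at the transition state.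

The charges are IAO charges and the bond orders are of Wiberg's kind, in the IAO basis, at B3LYP-D3(BJ)/def2-SVP. Charge moves as well. The oxygen starts out with -0.42 e on O3 at the reactant end of the path and reaches -0.73 e on O3 at the transition state. The carbon starts out with 0.00 e on C8 at the reactant end of the path and reaches 0.28 e on C8 at the transition state.

What does the motion at the saddle consist of? C8-H8 makes up 44% of the stretching of the four forming and breaking bonds in the imaginary mode, and N4-H8 makes up 43% of the stretching of the four forming and breaking bonds in the imaginary mode.

How far has each bond come? The bond order of C8-H8 at the transition state, 0.39, and that of O3-N4, 0.36, are about the same, and the bond order of N4-H8 at the transition state, 0.28, and that of C8-O3, 0.24, are about the same. O3-N4 has made 78% of its change in bond order at the transition state, and C8-H8 has made 59% of its change in bond order. N4-H8 has made 30% of its change in bond order, and C8-O3 has made 14% of its change in bond order. On average the four forming and breaking bonds stand at 45% of their change in bond order, and the calculation adds a synchronicity of 0.66 at the transition state. On the look of the saddle as a whole, the blind forecast that the transition state would be central holds: the saddle point is central.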